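The tert-butyl member as drawn: `CC(C)(C)[N:7]=[N+:2]=[N-:9].N#C[C:1](C#N)=[CH2:8]>>CC(C)(C)[N:7]1[N:2]=[N:9][C:1](C#N)(C#N)[CH2:8]1`. The ethyl member as drawn: `CC[N:7]=[N+:2]=[N-:9].N#C[C:1](C#N)=[CH2:8]>>CC[N:7]1[N:2]=[N:9][C:1](C#N)(C#N)[CH2:8]1`. One class holds both reactions shown: taken from left to right as drawn, either one is a 1,3-dipolar cycloaddition of an azide to an alkene.

Both members have the same alkene on the left: C1 carries two cyano groups, and C8 is the methylene end, joined to C1 by a double bond. The other left-hand molecule in each is an azide, its three nitrogens in the chain N7, N2, N9, with a formal plus on N2 and a formal minus on N9. Each left-hand side therefore holds two separate molecules. Each right-hand side holds one molecule, built on a five-membered ring of N7, N2, N9, C1 and C8, and the two formal charges are gone. Two bonds form: N7-C8 and N9-C1. N7-N2 drops to a single bond, and C8-C1 drops to a single bond. The one group that is changed stands on N7: a tert-butyl group in the tert-butyl member, an ethyl group in the ethyl member. N7 is an atom whose bonds change, and the group sits directly on it on both sides: on the azide end on the left, on the ring nitrogen bonded to C8 and N2 on the right. The carbon attached to N7 carries three methyl groups in the tert-butyl member and one in the ethyl member.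

Lower means further towards the negative; at 1.0 kcal/mol or less apart, two reaction energies are too close to call; either member's reaction energy is a difference between the separate, relaxed molecules of the two sides: right-hand side less left-hand side; reactants and products keep the structures optimised at B3LYP-D3(BJ)/def2-SVP, at whichever level their energy is computed; what is compared throughout is the electronic reaction energy in the gas phase. For the reaction energy at B3LYP-D3(BJ)/def2-SVP the calculation returns -17.5 kcal/mol for the tert-butyl member and -18.7 kcal/mol for the ethyl member; the difference comes to 1.2 kcal/mol, and the lower value belongs to the ethyl member. At ωB97M-V/def2-TZVP the reaction energy of the tert-butyl member is -22.0 kcal/mol and that of the ethyl member -22.7 kcal/mol; the two differ by 0.7 kcal/mol: too close to call. The difference, the ethyl member's reaction energy less the tert-butyl member's, is what a formal exchange would cost or give: the ethyl member's reaction forwards together with the tert-butyl member's backwards. From B3LYP-D3(BJ)/def2-SVP to ωB97M-V/def2-TZVP, -4.5 kcal/mol is the shift of the tert-butyl member's reaction energy and -4.0 kcal/mol that of the ethyl member's; the difference between the two changes by 0.5 kcal/mol, from -1.2 kcal/mol to -0.7 kcal/mol. In this class, where 837 pairs of 758 reactions are counted, 0.4 kcal/mol is the median size of a difference's change, 2.8 kcal/mol that of a reaction energy's shift; in eight pairs out of ten the change is 1.0 kcal/mol or less; 574 pairs can be ranked at B3LYP-D3(BJ)/def2-SVP, and at ωB97M-V/def2-TZVP the ranking is unchanged in 482, reversed in 3 and lost, as too close, in 89; this pair was itself counted for the class. In the case of one more pair from this class, take the difference as it stands at B3LYP-D3(BJ)/def2-SVP and use that value at ωB97M-V/def2-TZVP: eight pairs out of ten stay within 1.0 kcal/mol; of the 574 ranked pairs the ranking survives in 482; one reaction energy alone shifts by 2.8 kcal/mol in the median, at least double the 0.4 kcal/mol of a difference; the 1.0 kcal/mol reflects how the differences scatter, not how accurate either level is. Held against that rule, this pair's difference changes by 0.5 kcal/mol, within the rule's 1.0 kcal/mol; at B3LYP-D3(BJ)/def2-SVP the lower reaction energy belongs to the ethyl member; at ωB97M-V/def2-TZVP the call is too close.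

How often such an estimate holds was counted on some computed cases of the class; for further cases it may hold less often.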